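The methyl member: `O=CC[C:2](CC=O)=[O+:9][O-:3].C[OH:4]>>C[O:4][C:2](CC=O)(CC=O)[O:9][OH:3]`. The hydrogen member: `O=CC[C:2](CC=O)=[O+:9][O-:3].[OH2:4]>>O=CC[C:2](CC=O)([O:9][OH:3])[OH:4]`. One class holds both reactions shown: taken from left to right as drawn, either one is an addition of the O-H bond of a single water or alcohol molecule across a carbonyl oxide, computed in the gas phase.

The single change between the two: the group on O4 is methyl in the methyl member and hydrogen in the hydrogen member. On the left-hand side of each reaction stand two separate molecules. One is the carbonyl oxide common to both members: C2 is double-bonded to O9, O9 carries the formal positive charge and is bonded to O3, O3 carries the formal negative charge, and C2 bears two arms, each a methylene carrying an aldehyde group. The other is the alcohol in the methyl member and water in the hydrogen member, with O4 bonded to H4 and to the changed group. On the right-hand side stands one neutral molecule. It has two bonds that the left-hand side lacks, C2-O4 and O3-H4, and O4-H4 is gone; C2-O9 drops to a single bond, and both formal charges are gone. C2 now has four single bonds, to O4, to O9 and to the two arms, and O3 stands in the middle of an O9-O3-H4 chain. The changed group stands directly on O4 on both sides, an atom whose bonds change: on the left beside H4, on the right one bond away from C2.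

Two reaction energies within 1.0 kcal/mol of each other are too close to call; otherwise the more negative one is named as the lower; a reaction energy is, for both members, the difference between the separate, relaxed molecules of the two sides, left-hand side subtracted from right-hand side; reactants and products keep their gas-phase structures, and the solvent model is applied to these in a single-point calculation; what is compared throughout is the electronic reaction energy at B3LYP-D3(BJ)/def2-SVP. The methyl member's reaction energy in the gas phase amounts to -45.5 kcal/mol, the hydrogen member's to -49.7 kcal/mol, so that the hydrogen member lies 4.2 kcal/mol lower. In a conductor-like polarizable continuum model of toluene, -40.7 kcal/mol is computed as the reaction energy of the methyl member, -44.5 kcal/mol as that of the hydrogen member, so that the hydrogen member lies 3.8 kcal/mol lower. The hydrogen member's reaction energy less the methyl member's equals the energy of an exchange on paper, in which the hydrogen member's reaction runs forwards and the methyl member's backwards. The shifts from the gas phase to the conductor-like model of toluene are +4.8 kcal/mol (the methyl member) and +5.2 kcal/mol (the hydrogen member); the difference reads -4.2 kcal/mol in the gas phase and -3.8 kcal/mol in the conductor-like model of toluene and so changes by 0.4 kcal/mol. For 132 pairs from 95 reactions of the class, 0.3 kcal/mol is the median size of a difference's change, 3.6 kcal/mol that of a reaction energy's shift; in eight pairs out of ten the change is 0.7 kcal/mol or less; a lower member can be named in the gas phase in 87 pairs: in the conductor-like model of toluene the same member is lower in 81, the other in none, and the call is too close in 6; that count includes this pair. Given a further pair from this class, no correction is applied: the difference in the gas phase is taken over in the conductor-like model of toluene, and eight times out of ten that misses by 0.7 kcal/mol or less; in 81 of the 87 ranked pairs the lower member stays the same; for a single reaction energy the median shift is 3.6 kcal/mol, two times the difference's 0.3 kcal/mol or more; agreement between the two settings is counted; the accuracy of the continuum model is a separate matter. In this pair the difference changes by 0.4 kcal/mol, within the rule's 0.7 kcal/mol; in the gas phase as in the conductor-like model of toluene, the lower reaction energy belongs to the hydrogen member.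

How often such an estimate holds was counted on some computed cases of the class; for further cases it may hold less often.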